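`C[C:8](=[O:4])[CH:2]=[C:5]=[O:1].C[C:9]#[CH:10]`

Student: When acetylketene meets propyne, what happens to the bonds along the way to the ring, and how high is the climb?

Let us begin with the bonds themselves. O4-C10 forms, and C5-C9 forms; nothing is drawn as breaking. The two reactants are `C[C:8](=[O:4])[CH:2]=[C:5]=[O:1]` and `C[C:9]#[CH:10]`, and the product is `C[c:8]1[o:4][cH:10][c:9](C)[c:5](=[O:1])[cH:2]1`. Read the labels slowly. In the ketene partner, O4 is the oxygen of the acetyl group, bound to C8. C8 is joined to C2, and C2 to C5, the ketene carbon that carries O1. In the alkyne, C10 is the end that bears hydrogen and C9 is the end that bears the methyl group. So the chain O4, C8, C2, C5 supplies four atoms and the alkyne supplies two, and the product as drawn holds a ring of six atoms, with O1 left outside it as a carbonyl oxygen.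

The other bonds adjust around the two new ones. O4-C8 drops to a single bond, and C8-C2 rises to a double bond. C2-C5 drops to a single bond. The triple bond C10-C9 becomes a ring double bond.

That leaves several things open. Do all these changes happen in a single sweep, or is there a pause on the way? Where on the path does the transition state lie? How high is it? And where do the atoms stand at the end of the stretch?

Two conventions come in here, because we are about to speak of energies and bond orders. For the energies, the level is B3LYP-D3(BJ)/def2-SVP in the gas phase and the energies are given in electronic energy, unless something else is named; a barrier is counted from the complex of the two partners. As for the rest, the charges are IAO charges and the bond orders are of Wiberg's kind, in the IAO basis.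

On the shape of the path, along the path the bonds change in one stage. No intermediate needs to be drawn between reactants and ring.

Now look at the top of the climb, and in particular at the two gaps that have to close, from O4 to C10 and from C5 to C9. The calculation finds that at 32% of the stretch of the path in which the bonds change the electronic energy at B3LYP-D3(BJ)/def2-SVP in the gas phase is 21.5 kcal/mol above the complex of the two partners, with O4-C10 at 2.19 Å (bond order 0.20), C5-C9 at 2.14 Å (0.31). This point is the saddle point itself: the transition state lies at 32% of the stretch of the path in which the bonds change, and judged by how far the bond changes have come, the transition state is early.

The height of the climb is then a barrier in electronic energy above the complex of the two partners at B3LYP-D3(BJ)/def2-SVP in the gas phase that comes to 21.5 kcal/mol. A second method, applied to the same geometries, yields a barrier in electronic energy above the complex of the two partners at ωB97M-V/def2-TZVP//B3LYP-D3(BJ)/def2-SVP in the gas phase that comes to 28.1 kcal/mol.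

You may ask where each new bond passes its midpoint. In the computed path, C5-C9 reaches half of its change at 47% of the stretch of the path in which the bonds change, and O4-C10 reaches half of its change at 58% of that stretch.

Finally, go to the product end of the stretch and look again at the same two contacts, now as members of the ring: at 97% of the stretch of the path in which the bonds change the electronic energy at B3LYP-D3(BJ)/def2-SVP in the gas phase is 37.6 kcal/mol below the complex of the two partners, with O4-C10 at 1.50 Å (bond order 0.98), C5-C9 at 1.52 Å (1.00).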